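Start with what sits where in `CO[C:5]([CH2:1][C@H:6](c1ccccc1)[CH:2]=[CH2:4])=[CH2:7]`. C5 carries the methoxy group and a double bond to the methylene end C7. C5 is also joined to the methylene C1, and C1 is joined to C6. C6 carries the phenyl group and a vinyl group, whose inner carbon is C2 and whose methylene end is C4. So C7, C5, C1, C6, C2 and C4 run as a chain with a double bond at each end.

Reading across to the product, C4-C7 forms and C6-C1 breaks. C2-C6 rises to a double bond and C1-C5 rises to a double bond, while C4-C2 drops to a single bond and C5-C7 drops to a single bond. The methoxy group ends up on the new terminal double bond C1-C5, and the phenyl group ends up on the new internal double bond C2-C6.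

The bonds are the same on every path, so the fork is one of geometry. The products differ only at the new alkene: `C=C(CC/C=C\c1ccccc1)OC` is the Z-alkene and `C=C(CC/C=C/c1ccccc1)OC` is the E-alkene. Each path passes through a ring of six reacting atoms, and that ring is a chair or a boat. Crossing the two choices gives four paths: the chair Z-alkene path, the boat E-alkene path, the chair E-alkene path and the boat Z-alkene path.

From the structures alone, the forecaster reasoned that the chair would keep the two allyl-like halves staggered. It argued that the boat would suffer eclipsing and repulsion between its central atoms. The forecaster expected that every boat would sit above every chair. A pseudo-equatorial phenyl on C6 should point away from the ring and deliver the E-alkene. A pseudo-axial phenyl should collide with the hydrogens across the ring and deliver the Z-alkene. The forecaster expected that the chair E-alkene path would have the lowest barrier and the chair Z-alkene path the next. It reasoned that the boat penalty would outweigh the axial-phenyl penalty, which would put the boat E-alkene path third. The forecaster expected that the boat Z-alkene path would be highest because it would combine both disadvantages.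

Barriers next. Barriers are counted from the reactant at its lowest located minimum; unless something else is named they are given in electronic energy, in the gas phase, at ωB97M-V/def2-TZVP//B3LYP-D3(BJ)/def2-SVP. The blind forecast that the barriers would rise in the order the chair E-alkene path, the chair Z-alkene path, the boat E-alkene path and the boat Z-alkene path holds: in rising order of the barrier in electronic energy above the reactant at its lowest located minimum at ωB97M-V/def2-TZVP//B3LYP-D3(BJ)/def2-SVP in the gas phase: the chair E-alkene path, 39.6 kcal/mol; the chair Z-alkene path, 42.9 kcal/mol; the boat E-alkene path, 44.6 kcal/mol; the boat Z-alkene path, 49.6 kcal/mol.

Hold the shape at chair and change the alkene: the chair E-alkene path is favoured over the chair Z-alkene path, of the paths computed. In the calculation, the barrier in electronic energy above the reactant at its lowest located minimum at ωB97M-V/def2-TZVP//B3LYP-D3(BJ)/def2-SVP in the gas phase of the chair E-alkene path lies 3.3 kcal/mol below that of the chair Z-alkene path. Holding the alkene at E and swapping the shape, the barrier in electronic energy above the reactant at its lowest located minimum at ωB97M-V/def2-TZVP//B3LYP-D3(BJ)/def2-SVP in the gas phase of the chair E-alkene path lies 5.0 kcal/mol below that of the boat E-alkene path. With both changes at once, the barrier in electronic energy above the reactant at its lowest located minimum at ωB97M-V/def2-TZVP//B3LYP-D3(BJ)/def2-SVP in the gas phase of the boat Z-alkene path lies 10.0 kcal/mol above that of the chair E-alkene path. For the step as a whole, from reactant to product, in rising order of the reaction energy in electronic energy between the separate, relaxed molecules of the two sides at ωB97M-V/def2-TZVP//B3LYP-D3(BJ)/def2-SVP in the gas phase: the chair E-alkene path, -2.6 kcal/mol, and the boat E-alkene path, -2.2 kcal/mol, and the chair Z-alkene path, -1.9 kcal/mol, about the same; the boat Z-alkene path, -0.5 kcal/mol.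

Now the saddle points themselves. By bond order is meant the Wiberg bond order in the IAO basis, by charge the IAO charge, at B3LYP-D3(BJ)/def2-SVP. The transition state is central in all four paths. The two bonds that form and break can be read path by path. For the chair paths, C6-C1 at the transition state of the chair E-alkene path, 2.08 Å, is shorter than C4-C7, 2.20 Å, and C6-C1 at the transition state of the chair Z-alkene path, 2.10 Å, is shorter than C4-C7, 2.18 Å. For the boat paths, C6-C1 at the transition state of the boat E-alkene path, 2.18 Å, is shorter than C4-C7, 2.31 Å, and C4-C7 at the transition state of the boat Z-alkene path, 2.23 Å, and C6-C1, 2.25 Å, are about the same. Counted as progress along each bond, at the transition state of the boat E-alkene path, C6-C1 is further along than C4-C7, and C6-C1 is further along than C4-C7 at the transition state of the boat Z-alkene path. Lining up the bond that breaks across all four paths, in rising order of the length of C6-C1 at the transition state: the chair E-alkene path, 2.08 Å, and the chair Z-alkene path, 2.10 Å, about the same; the boat E-alkene path, 2.18 Å; the boat Z-alkene path, 2.25 Å.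

Does the lower barrier go with the shorter distance at the transition state?

Among the four paths, in every pair that differs in both, the lower barrier in electronic energy above the reactant at its lowest located minimum at ωB97M-V/def2-TZVP//B3LYP-D3(BJ)/def2-SVP in the gas phase goes with the shorter C6-C1 distance at the transition state; in one further pair the barrier differs though that distance does not.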